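Two molecules meet here, `[N-:4]=[N+:7]=[O:1]` and `CC[C:5](C(=O)OC)=[CH2:6]`. One is a chain of three atoms with N7 in the middle, N4 at one end and O1 at the other, and a double bond from N7 to each end. The other carries a carbon-carbon double bond, C5-C6: C6 is a methylene end, and C5 bears the ethyl group and the ester group. Whichever way they meet, the two ends of the chain add across C5-C6 and a new ring of five atoms closes, with N7 in it between N4 and O1. Two bonds form, each running from an end of the chain to one of the two carbons. O1-N7 and C5-C6 each drop to a single bond.

The fork lies in which end of the chain goes to which carbon. On the substituted carbon at nitrogen path, O1-C6 forms and N4-C5 forms, giving `CC[C@:5]1(C(=O)OC)[CH2:6][O:1][N:7]=[N:4]1`, whose ring runs C5, N4, N7, O1, C6. On the substituted carbon at oxygen path, O1-C5 forms and N4-C6 forms, giving `CC[C@@:5]1(C(=O)OC)[CH2:6][N:4]=[N:7][O:1]1`, whose ring runs C5, O1, N7, N4, C6. What does each transition state look like, how high is each barrier, and what sets the two transition states apart?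

Take the substituted carbon at nitrogen path. At its transition state the reacting atoms form a ring of five atoms, in an s-cis shape. For the measures used from here on, the bond orders are of Wiberg's kind, in the IAO basis and the charges are IAO charges, at B3LYP-D3(BJ)/def2-SVP. What have the two new bonds done by this point? O1-C6 has made 43% of its change in bond order at the transition state of the substituted carbon at nitrogen path, and N4-C5 has made 42% of its change in bond order.

On the substituted carbon at oxygen path the reacting atoms again form a ring of five atoms, again s-cis. The new bonds here are O1-C5 and N4-C6, the same two ends of the chain on exchanged carbons. What have they done by this point? O1-C5 has made 31% of its change in bond order at the transition state of the substituted carbon at oxygen path, and N4-C6 has made 49% of its change in bond order.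

With both transition states in view, the next question is how high they stand over the starting molecules. The level is ωB97M-V/def2-TZVP//B3LYP-D3(BJ)/def2-SVP in the gas phase and the energies are given in electronic energy, unless something else is named; a barrier is counted from the separated molecules. Side by side, the barrier in electronic energy above the separated molecules at ωB97M-V/def2-TZVP//B3LYP-D3(BJ)/def2-SVP in the gas phase on the substituted carbon at oxygen path, 27.9 kcal/mol, and that on the substituted carbon at nitrogen path, 28.3 kcal/mol, are about the same. How wide is the gap between them? The barrier in electronic energy above the separated molecules at ωB97M-V/def2-TZVP//B3LYP-D3(BJ)/def2-SVP in the gas phase of the substituted carbon at nitrogen path and that of the substituted carbon at oxygen path lie 0.4 kcal/mol apart, which counts as about the same. Can either path be named from these barriers? The substituted carbon at oxygen path and the substituted carbon at nitrogen path lie too close to name a winner.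

What, then, sets the two transition states apart? Start with their place between the starting molecules and the ring. The transition state is central in both paths. How do the two new bonds stand against each other on the substituted carbon at oxygen path? At the transition state of the substituted carbon at oxygen path, N4-C6 is further along than O1-C5.

Next come the atoms themselves. What charge does the oxygen end of the chain carry in the two structures? The charge on O1 at the transition state of the substituted carbon at nitrogen path, -0.26 e, is more positive than that at the transition state of the substituted carbon at oxygen path, -0.29 e. And the nitrogen end? The charge on N4 at the transition state of the substituted carbon at oxygen path, -0.15 e, and that at the transition state of the substituted carbon at nitrogen path, -0.16 e, are about the same. What of the two carbons that the chain attacks? The optimised structure has C5 with a charge of -0.03 e at the transition state of the substituted carbon at nitrogen path, beside C6 with a charge of -0.18 e. The rival structure has C5 with a charge of 0.03 e at the transition state of the substituted carbon at oxygen path, beside C6 with a charge of -0.24 e.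

The two rings differ in where the oxygen sits, on the methylene carbon in one and on the carbon with the ethyl and ester groups in the other. What does each ring come to once it has closed? The reaction energy in electronic energy between the separate, relaxed molecules of the two sides at ωB97M-V/def2-TZVP//B3LYP-D3(BJ)/def2-SVP in the gas phase on the substituted carbon at oxygen path, -10.4 kcal/mol, is lower than that on the substituted carbon at nitrogen path, -8.8 kcal/mol.

One question remains: what do the barriers come to at the level that supplied the geometries? The barrier in electronic energy above the separated molecules at B3LYP-D3(BJ)/def2-SVP in the gas phase on the substituted carbon at nitrogen path, 23.4 kcal/mol, is higher than that on the substituted carbon at oxygen path, 22.1 kcal/mol.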